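The step as drawn is `c1c(c2[n:1]cc(-c3ccccc3)c(n2cc1)=O)OCc1ccccc1.C[CH2:9][Br:7]>>c1ccn2c(c1OCc1ccccc1)[n+:1](cc(c2=O)-c1ccccc1)[CH2:9]C.[Br-:7]`. N1-C9 has to form and C9-Br7 has to break, and these are the only two bonds on the list of changes.

As drawn, the step is a substitution of halide by the ring nitrogen of a pyridine-type heteroarene.

What surrounds the reacting atoms? N1 belongs to a system of two fused six-membered rings and carries no substituent in the substrate. One ring neighbour of N1 is a carbon bearing a single hydrogen, and the carbon beyond that one bears the phenyl group. The other ring neighbour is the fusion carbon, which is bonded to the second ring nitrogen and to the carbon bearing the benzyloxy group. C9 is the methylene carbon of the bromoethane, bonded to the methyl group and to Br7. In the product, N1 carries a formal positive charge and an ethyl group, and Br7 stands apart as bromide.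

How long are the two bonds at the saddle point? The bromoethane has C9-Br7 at 1.96 Å at the path's start. The saddle point shows lengths of 1.96 Å for N1-C9 and 2.62 Å for C9-Br7 at the saddle point. The product has N1-C9 measuring 1.49 Å in the path's last minimum.

How much bond remains at those distances? For this question, Wiberg bond orders and charges are from GFN2-xTB. The computation finds a bond order of 0.38 for N1-C9 at the transition state and a bond order of 0.46 for C9-Br7.

Which partner supplies the electrons? The substrate has given up charge at the saddle point, and the bromoethane has taken up charge at the transition state.

How high is the barrier of this step? Counting starts at the complex of the two partners, with gas-phase free energy (low modes after Grimme, at 298 K and 1 atm), except where stated. The source of energies and structures is OrbMol v2, which is a neural network potential. The step comes out with a 34.0 kcal/mol barrier. The barrier belongs to a single starting conformer. The potential imitates ωB97M-V in def2-TZVPD.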